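`O=[C:6]=[CH:8]Br.COC(=O)[CH:3]=[O:2]`

What happens between this bromine-bearing ketene and this aldehyde, and how far does the barrier of the step depend on the calculation behind it?

Bromine and one hydrogen sit on C8 of the ketene, and the methyl ester group sits on C3 of the aldehyde, beside that carbon's one hydrogen, as the drawing has them: `O=[C:6]=[CH:8]Br.COC(=O)[CH:3]=[O:2]>>COC(=O)[C@@H:3]1[C@@H:8](Br)[C:6](=O)[O:2]1`. The step drawn here, read from left to right, is a [2+2] cycloaddition of a ketene with a carbonyl compound to a beta-lactone.

Let us take the two molecules in turn. In the ketene, C6 stands between C8 and an oxygen, with a double bond to each, so C6 bears no hydrogen and no other group. C8 is the ketene's other carbon, and its substituents are the bromine and the hydrogen. In the aldehyde, C3 is doubly bonded to O2, and the carbon of the ester group is attached directly to C3. That ester carbon carries its own carbonyl oxygen and a methoxy oxygen, and none of its bonds changes between the two sides of the drawing.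

Now go through the bonds that change. C8-C3 is a new bond, joining the ketene carbon that bears the bromine to the aldehyde carbon. C6-O2 is a new bond as well, joining the central ketene carbon to the aldehyde oxygen. C8-C6 drops to a single bond. C3-O2 drops to a single bond.

What is new in the product is a four-membered ring of C3, C8, C6 and O2. C6 now bears the ring's carbonyl oxygen, C8 bears the bromine and a hydrogen, and C3 bears the ester group and a hydrogen; C3 and C8 are drawn as stereocentres.

The geometries come from B3LYP-D3(BJ)/def2-SVP; the barriers, electronic energies in the gas phase, count from the separated molecules. This step's barrier is 12.8 kcal/mol at B3LYP-D3(BJ)/def2-SVP and 15.2 kcal/mol at B3LYP-D3(BJ)/def2-TZVP: it moves by +2.4 kcal/mol. Among the 357 steps of its class computed alike the median move is +3.0 kcal/mol; between +2.2 kcal/mol and +4.1 kcal/mol lie eight of ten: this step lies inside that span. For a next step of this class computed alike: add the class's median to the barrier at B3LYP-D3(BJ)/def2-SVP and allow for 1.1 kcal/mol: so near the sum came to the barrier at B3LYP-D3(BJ)/def2-TZVP in eight of ten or more of these steps. For this step too the sum came within the allowance: 15.8 kcal/mol, 0.6 kcal/mol from its barrier at B3LYP-D3(BJ)/def2-TZVP.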